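`Br[c:4]1[cH:8][cH:2]o[cH:1]1.C[N:7]=[O:3]>>C[N:7]1[C@@H:2]2O[C@@H:1]([C:4](Br)=[CH:8]2)[O:3]1`

`N#C[c:4]1[cH:8][cH:2]o[cH:1]1.C[N:7]=[O:3]>>C[N:7]1[C@H:2]2O[C@H:1]([C:4](C#N)=[CH:8]2)[O:3]1`

The two reactions shown share their class: either one, taken from left to right as drawn, is a hetero-Diels-Alder reaction of a diene with a heterodienophile.

Notes to self. Same in both the bromo member and the cyano member: the partner `C[N:7]=[O:3]`, with a methyl on N7 and a double bond N7-O3, and a furan ring in which C1 and C2 are the two carbons on the ring oxygen, C4 stands next to C1 and C8 next to C2. Left-hand side of each: that furan and that partner, two separate molecules. Right-hand side of each: one bicyclic molecule, `CN1O[C@H]2O[C@@H]1C=C2Br` for the bromo member and `CN1O[C@@H]2O[C@H]1C=C2C#N` for the cyano member.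

New on the right: C2-N7 and C1-O3, two bonds that the left-hand side lacks. They close a six-membered ring of C1, O3, N7, C2, C8 and C4, with the ring oxygen bridging C1 and C2. No link between two atoms is gone outright. C2-C8 drops to a single bond, C4-C1 drops to a single bond, N7-O3 drops to a single bond, and C8-C4 rises to a double bond.

The one changed group: a bromine on C4 in the bromo member, a cyano group on C4 in the cyano member, on both sides. C4 forms no new bond itself, but its bonds to C1 and C8 change order. It stands next to C1, where O3 attaches, and C8 stands between it and C2, where N7 attaches.

Right-hand side less left-hand side, taken between the separate, relaxed molecules of the two sides: that is either member's reaction energy; a difference of 1.0 kcal/mol or less is too close to call; above that, the lower reaction energy is the more negative or less positive one; the same structures, those optimised in the gas phase, are used in both media; neither the kind of energy nor the level changes: each number is an electronic reaction energy at B3LYP-D3(BJ)/def2-SVP.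

The bromo member's reaction energy in the gas phase amounts to -5.3 kcal/mol, the cyano member's to -3.1 kcal/mol: the bromo member is lower in reaction energy by 2.2 kcal/mol.

In a conductor-like polarizable continuum model of toluene, -5.3 kcal/mol is computed as the reaction energy of the bromo member, -3.0 kcal/mol as that of the cyano member: a difference of 2.3 kcal/mol, and the bromo member lies lower.

Run the cyano member's reaction forwards and the bromo member's backwards, on paper: the energy of that exchange is the cyano member's reaction energy less the bromo member's.

Putting the conductor-like model of toluene in place of the gas phase shifts the bromo member's reaction energy by 0.0 kcal/mol and the cyano member's by +0.1 kcal/mol; the difference was +2.2 kcal/mol and becomes +2.3 kcal/mol: a change of 0.1 kcal/mol.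

In this class, where 479 pairs of 470 reactions are counted, a pair's difference changes by a median of 0.3 kcal/mol, against 1.1 kcal/mol for a reaction energy alone, both as sizes; in eight pairs out of ten the change is 0.7 kcal/mol or less; 337 pairs can be ranked in the gas phase, and in the conductor-like model of toluene the ranking is unchanged in 324, reversed in none and lost, as too close, in 13; this pair was itself counted.

For one more pair from the class, take the difference in the conductor-like model of toluene to be its value in the gas phase: within 0.7 kcal/mol of that value eight times out of ten; the ranking is kept in 324 of 337 ranked pairs; for a single reaction energy the median shift is 1.1 kcal/mol, two times the difference's 0.3 kcal/mol or more; the accuracy of the continuum model is not what these counts test.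

This pair's own difference changes by 0.1 kcal/mol between the two settings, within the rule's 0.7 kcal/mol; and the bromo member keeps the lower reaction energy from the gas phase to the conductor-like model of toluene.

How often such an estimate holds was counted on some computed cases of the class; for further cases it may hold less often.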